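Student: Which bonds have to be made and broken in `CC(=O)c1ccc(/[N:4]=[CH:7]/[CH:1]=[C:9](/C)[CH3:2])cc1>>CC(=O)c1ccc([NH:4]/[CH:7]=[CH:1]\[C:9](C)=[CH2:2])cc1`?

Tutor: H2-N4 has to form and H2-C2 has to break. The step drawn here, read from left to right, is a [1,5] sigmatropic shift of hydrogen from a methyl group, cis to the imine carbon and facing the lone pair of nitrogen, to the nitrogen of a 1-azadiene, giving a dienamine. Let us read both sides, beginning on the left. The reactant `CC(=O)c1ccc(/N=C/C=C(C)C)cc1` is an imine whose nitrogen, N4, carries a benzene ring, and that ring bears an acetyl group para to N4. N4 is double-bonded to C7, which carries one hydrogen and a single bond to C1. C1 carries one hydrogen as well and is double-bonded to C9. C9 bears two methyl groups, one unlabelled and one, C2, that holds H2. Across the N4-C7 double bond, as drawn, the ring and C1 stand trans. Read in a row, the atoms of the reacting chain run N4, C7, C1, C9, C2, five atoms with H2 at the C2 end. The product `[CH2:2]=[C:9](C)/[CH:1]=[CH:7]\[NH:4]c1ccc(C(C)=O)cc1` is a dienamine. The former H2 stands on N4, which holds three single bonds: to the former H2, to the ring and to C7. C7-N4 drops to a single bond, and C1-C7 rises to a double bond, with N4 and C9 cis across it as drawn. C9-C1 drops to a single bond, and C2-C9 rises to a double bond. C2 is a methylene end carrying two hydrogens, and the unlabelled methyl group stands on C9.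

By reaction energy is meant the difference between the reactant and the product, each at its lowest located minimum; the comparison is of electronic energies in the gas phase; both levels are run on one set of geometries, from B3LYP-D3(BJ)/def2-SVP. From M06-2X/def2-TZVP to ωB97M-V/def2-TZVP this step's reaction energy goes from 0.4 kcal/mol to 1.7 kcal/mol, a shift of +1.3 kcal/mol. Over 71 counted steps of this class, the shift has a median of +1.1 kcal/mol, eight of ten from +0.7 kcal/mol to +1.4 kcal/mol; among those counted, this step lies inside that span. For a further step in this class, the reaction energy at ωB97M-V/def2-TZVP is estimated as the one at M06-2X/def2-TZVP plus 1.1 kcal/mol; the margin is 0.4 kcal/mol, as far as that span reaches from the median; such a margin covers the move from one level to the other and says nothing of the error left at the second. Applied to this step, the rule turns 0.4 kcal/mol into 1.5 kcal/mol (plus 1.1 kcal/mol), where ωB97M-V/def2-TZVP gives 1.7 kcal/mol; 0.2 kcal/mol apart, inside the margin.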